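What sits at the reacting atoms? The reaction as drawn is `[BH3-:1][NH3+:4].C1CC1[N:8]=[CH2:9]>>[BH2:1][NH2:4].C1CC1[NH:8][CH3:9]`.

The step drawn here, read from left to right, is a transfer of two hydrogens from an amine borane to an imine.

Which atoms give up hydrogen? The amine borane joins B1 and N4 by a single bond, with three hydrogens on each of the two atoms. B1 carries a formal negative charge and N4 a formal positive charge. H4 stands on N4 and H1 on B1.

Which atoms take the hydrogens up? The imine has a methylene end, C9, doubly bonded to N8, and N8 bears a three-membered carbon ring.

Which bonds change? H4 passes from N4 to N8: H4-N4 breaks and H4-N8 forms. H1 passes from B1 to C9: B1-H1 breaks and H1-C9 forms. C9-N8 drops to a single bond.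

What is drawn at the end? B1 and N4 hold two hydrogens each and carry no formal charge. N8 bears the former H4, the ring and a methyl group, C9.

One level serves throughout, B3LYP-D3(BJ)/def2-SVP, and the energies are electronic; every structure stays as optimised in the gas phase; a solvent model changes the energy alone; a barrier is counted from the separated molecules.

In the gas phase this step's barrier is 5.6 kcal/mol; in a conductor-like polarizable continuum model of acetonitrile it is 15.3 kcal/mol: a change of +9.7 kcal/mol.

Among the steps counted for the class, 117 in all, the barrier shifts by a median of +9.4 kcal/mol, in eight of ten steps by +6.9 kcal/mol to +11.1 kcal/mol; this step belongs to those counted and lies within that span.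

If a further step of this class is in question, the estimate of the barrier in the conductor-like model of acetonitrile is the value in the gas phase plus 9.4 kcal/mol; the margin on that is 2.5 kcal/mol, the span's greatest distance from the median; no error of a continuum model is in that margin, only the spread of the shift.

For the step at hand, 5.6 kcal/mol plus 9.4 kcal/mol gives 15.0 kcal/mol; the calculation in the conductor-like model of acetonitrile gives 15.3 kcal/mol; the two lie 0.3 kcal/mol apart, inside the margin; had nothing been added, 9.7 kcal/mol would lie between the two. This step's gas-phase barrier is better taken from ωB97M-V/def2-TZVP, which on the same geometries gives 13.2 kcal/mol.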